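In `CC[C:2](/[CH:3]=[N:4]/C(C)C)=[N+:8]=[N-:5]>>CC[c:2]1[cH:3][n:4](C(C)C)[n:5][n:8]1`, an ethyl group sits on C2, a hydrogen on C3, and an isopropyl group on N4. C2 also bears the diazo group, with N8 bound to C2 and N5 at the tip; as drawn, N8 carries the positive formal charge and N5 the negative one. C3 links C2 to N4, which makes N4 and N5 the two ends of an open chain of five atoms.

The product has no formal charges and a five-membered ring of C2, C3, N4, N5 and N8. One bond forms, N4-N5, and it closes that ring. C3-C2 gains double-bond character, and N4-C3 and C2-N8 each drop to a single bond. The step drawn here, read from left to right, is a ring closure of an alpha-diazoimine to a 1,2,3-triazole.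

Where does the geometry come from? The saddle point and the minima on both sides were optimised at B3LYP-D3(BJ)/def2-SVP. Every other level below is a single point on those geometries.

How much does the barrier depend on the level, and how high is it at each one? What happens to the reaction energy? What follows is electronic energy at B3LYP-D3(BJ)/def2-SVP in the gas phase, with each barrier counted from the reactant at its lowest located minimum, wherever nothing else is named.

The shifts settle the first question. Start with the level that differs from the geometry's own in its basis set alone. With B3LYP-D3(BJ)/def2-SVP as the reference, B3LYP-D3(BJ)/def2-TZVP//B3LYP-D3(BJ)/def2-SVP moves the barrier, counted from the reactant at its lowest located minimum, by no more than 0.7 kcal/mol, in electronic energy in the gas phase: the two values count as about the same.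

The next level differs from the geometry's own in its functional alone. From B3LYP-D3(BJ)/def2-SVP to PBE0-D3(BJ)/def2-SVP//B3LYP-D3(BJ)/def2-SVP the barrier, counted from the reactant at its lowest located minimum, moves by 0.0 kcal/mol: the two values count as about the same; both barriers are in electronic energy in the gas phase.

Two levels remain, and each differs from the geometry's own in both functional and basis set. For the first of these, with B3LYP-D3(BJ)/def2-SVP as the reference, M06-2X/def2-TZVP//B3LYP-D3(BJ)/def2-SVP gives a barrier, counted from the reactant at its lowest located minimum, that is 3.8 kcal/mol higher, in electronic energy in the gas phase. And for the last of the four, with B3LYP-D3(BJ)/def2-SVP as the reference, ωB97M-V/def2-TZVP//B3LYP-D3(BJ)/def2-SVP moves the barrier, counted from the reactant at its lowest located minimum, by no more than 0.8 kcal/mol, in electronic energy in the gas phase: the two values count as about the same.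

How high is the barrier itself? Starting from the geometry's own level and keeping the order of the shifts, the calculation gives a barrier that comes to 9.9 kcal/mol above the reactant at its lowest located minimum, in electronic energy at B3LYP-D3(BJ)/def2-SVP in the gas phase. Next stands a barrier that comes to 10.6 kcal/mol above the reactant at its lowest located minimum, in electronic energy at B3LYP-D3(BJ)/def2-TZVP//B3LYP-D3(BJ)/def2-SVP in the gas phase. Then comes a barrier that comes to 9.9 kcal/mol above the reactant at its lowest located minimum, in electronic energy at PBE0-D3(BJ)/def2-SVP//B3LYP-D3(BJ)/def2-SVP in the gas phase. After that there is a barrier that comes to 13.7 kcal/mol above the reactant at its lowest located minimum, in electronic energy at M06-2X/def2-TZVP//B3LYP-D3(BJ)/def2-SVP in the gas phase. The series closes with a barrier that comes to 10.7 kcal/mol above the reactant at its lowest located minimum, in electronic energy at ωB97M-V/def2-TZVP//B3LYP-D3(BJ)/def2-SVP in the gas phase.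

Now the step from end to end, from the open chain to the closed ring, in the same order of levels. The computed starting value is a reaction energy that comes to -22.3 kcal/mol between the reactant and the product, each at its lowest located minimum, in electronic energy at B3LYP-D3(BJ)/def2-SVP in the gas phase. Beside it stands a reaction energy that comes to -20.0 kcal/mol between the reactant and the product, each at its lowest located minimum, in electronic energy at B3LYP-D3(BJ)/def2-TZVP//B3LYP-D3(BJ)/def2-SVP in the gas phase. Then comes a reaction energy that comes to -28.6 kcal/mol between the reactant and the product, each at its lowest located minimum, in electronic energy at PBE0-D3(BJ)/def2-SVP//B3LYP-D3(BJ)/def2-SVP in the gas phase. Next there is a reaction energy that comes to -25.2 kcal/mol between the reactant and the product, each at its lowest located minimum, in electronic energy at M06-2X/def2-TZVP//B3LYP-D3(BJ)/def2-SVP in the gas phase. The series ends with a reaction energy that comes to -27.8 kcal/mol between the reactant and the product, each at its lowest located minimum, in electronic energy at ωB97M-V/def2-TZVP//B3LYP-D3(BJ)/def2-SVP in the gas phase.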